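Let us write the ledger of bonds for `O=[C:5](O[NH:2][C:9](=O)O)[O:6][CH3:7]>>[O:6]=[CH2:7].O=[CH:9]O.O=[C:5]1O[NH:2]1` on the board. Two bonds form: C9-H7 and N2-C5. Three bonds break: C7-H7, C5-O6 and N2-C9. The reactant `COC(=O)ONC(=O)O` is one open chain, and the product side holds three molecules: `C=O`, `O=CO` and `O=C1NO1`.

Now we read who sits where. C7 is the methyl carbon, bonded to O6, and O6 is bonded to the carbonyl carbon C5. C5 carries a second single-bonded oxygen, which is bonded to N2, and N2 bears the carboxyl carbon C9. H7 is one of the methyl hydrogens on C7. So the atoms H7, C7, O6, C5, N2 and C9 form a ring of six at the transition state. The new N2-C5 bond closes a three-membered ring of C5, its oxygen and N2. C7-O6 is drawn single in the reactant and rises to a double bond in the product.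

That leaves us with questions. How far apart are the reacting atoms at the saddle point? Which of the five bonds has changed by what share? Where does H7 sit between its two carbons?

For the geometry, the calculation gives C9-H7 at 1.22 Å and N2-C5 at 1.52 Å and C7-H7 at 1.50 Å and C5-O6 at 1.68 Å and N2-C9 at 1.80 Å at the transition state.

Distances alone do not give shares, and we need a measure: bond orders are Wiberg bond orders in the IAO basis and charges are IAO charges, at B3LYP-D3(BJ)/def2-SVP on the data set's geometries. We take the hydrogen transfer as our opening item, where C7-H7 has made 68% of its change in bond order at the transition state, and C9-H7 has made 67% of its change in bond order. On these two bonds to the hydrogen the calculation says that at the transition state, C7-H7 and C9-H7 are about equally far along. For the closure of the small ring, N2-C5 has made 72% of its change in bond order at the transition state. We turn to the skeleton of the chain, where C5-O6 has made 54% of its change in bond order, and N2-C9 has made 57% of its change in bond order. Their bond orders can be set side by side, and the bond order of C5-O6 at the transition state, 0.52, and that of N2-C9, 0.49, are about the same. What of the bond that becomes the carbonyl group of the smallest product? There the calculation gives a bond order of 1.43 for C7-O6 at the transition state. Over the whole set, the several forming and breaking bonds have made 63% of their change in bond order on average, and the calculation gives a synchronicity of 0.94 at the transition state. On the position of this picture between the two sides, the saddle point is late.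

Is H7 handed over with much charge on it? The calculation puts 0.07 e on H7 at the transition state, with 0.05 e on C7 and 0.48 e on C9.

Now we can ask about heights, and a convention is needed: the level is B3LYP-D3/TZVP in the gas phase and the energies are given in electronic energy, unless something else is named; a barrier is counted from the reactant as the data set optimised it on its own. The energies are the RGD1 data set's own, at B3LYP-D3/TZVP; the set assigned the saddle point to this reaction with a trained classifier and reports no path followed from it at a DFT level; bond orders and charges are ours, at B3LYP-D3(BJ)/def2-SVP on the data set's geometries. How high is the climb? The calculation gives a barrier of 110.3 kcal/mol in electronic energy at B3LYP-D3/TZVP in the gas phase (above the reactant as the data set optimised it on its own). How do the two sides compare? The calculation gives a reaction energy of 68.2 kcal/mol in electronic energy at B3LYP-D3/TZVP in the gas phase (between the molecules of the two sides, each as the data set optimised it on its own). For the way back, the calculation gives a 42.1 kcal/mol reverse barrier in electronic energy at B3LYP-D3/TZVP in the gas phase (above the separate products, each as the data set optimised it on its own).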